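The forecaster could see two reactants, `C[O:8][N:3]=O` and `C/[CH:6]=[C:9](\C)N`, and one product, `C[O:8][CH:6](C)[C:9](C)(N)[N:3]=O`. It was also told which bonds change. It saw nothing of the saddle point itself: no geometry, no energy, no bond order.

The drawn structures say this much. In the reactants O8 carries a methyl group and is bonded to N3, and N3 has a double bond to a second oxygen. C6 and C9 share a double bond, each carries a methyl group, and C9 also carries the amino group. In the product N3-C9 is a new bond, O8-C6 is a new bond, and O8-N3 is lost. C9-C6 drops to a single bond. The four labelled atoms make up the whole of the reacting set, a ring of four atoms at the transition state.

On the barrier, the forecaster reasoned that the pairing of the atoms was a poor electronic match. It thought that the alkene partner should be nucleophilic at C6, the carbon remote from the amino group, and that the electrophilic nitrogen N3 would nonetheless have to bind at C9. The forecaster argued that the amino group could stabilise positive charge on C6 only through C9, so that it expected little help from charge separation. It also expected poor overlap between the breaking bond and the forming bonds in a four-membered arrangement. The forecaster concluded that the barrier should be large, and it expected this in spite of a product that should lie below the reactants.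

On the look of the transition state, the forecaster reasoned that a weak bond breaking and a strong drive toward the product should balance, so that it expected a saddle point neither early nor late but central. It pictured O8-N3 as stretched beyond its resting length. The forecaster thought that N3-C9 would be about half formed.

The energies are electronic energies at B3LYP-D3/TZVP in the gas phase, each side as the set optimised it, each molecule on its own: the energies and the saddle point come from the RGD1 data set, which assigned the saddle point to this reaction with a trained classifier and reports no path followed from it at a DFT level. Ours are the bond orders (Wiberg, IAO basis) and the IAO charges, at B3LYP-D3(BJ)/def2-SVP on the set's geometries.

Geometry comes before the energies. For the new bond to nitrogen, the optimised saddle point has N3-C9 at 2.07 Å at the transition state. On that distance, the forecast of 2.00 Å for N3-C9 is 0.07 Å shorter than the calculated value and counts as a hit. The second new bond, from oxygen to carbon, appears as O8-C6 at 2.07 Å. The bond between oxygen and nitrogen is found as O8-N3 at 2.00 Å. The forecast of 1.80 Å for O8-N3 is 0.20 Å shorter than the calculated value.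

Lengths alone do not tell how much bonding there is, and the bond orders speak to that. The two new bonds can be set side by side: the bond order of N3-C9 at the transition state, 0.37, and that of O8-C6, 0.33, are about the same. The breaking bond shows a bond order of 0.43 for O8-N3 at the transition state, and the bond between the two carbons shows a bond order of 1.28 for C9-C6. Expressed as shares of each bond's change, N3-C9 has made 40% of its change in bond order, and O8-C6 has made 34% of its change in bond order. For the bond that breaks, O8-N3 has made 60% of its change in bond order. Comparing the two bonds at oxygen, at the transition state, O8-N3 is further along than O8-C6. The evenness of the three changes is given as a synchronicity of 0.83 at the transition state. On average the three forming and breaking bonds stand at 45% of their change in bond order at the transition state. As for where the saddle point sits between the two sides, the blind forecast that the transition state would be central holds: the transition state is central.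

Now the energies. The product side comes out with a -15.8 kcal/mol reaction energy. For the way back there is a reverse barrier above the product that comes to 43.4 kcal/mol. In the forward direction the calculation gives a 27.6 kcal/mol barrier above the separate reactants. Regarding this height, the blind forecast of 38.0 kcal/mol for the barrier lies 10.4 kcal/mol over the calculated value.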